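`C=C/[CH:2]=[N+:7](/C)[O-:9].NC(=O)[CH:5]=[CH2:8]>>C=C[C@H:2]1[N:7](C)[O:9][CH2:8][C@H:5]1C(N)=O`

`C/[CH:2]=[N+:7](/C)[O-:9].NC(=O)[CH:5]=[CH2:8]>>C[C@@H:2]1[N:7](C)[O:9][CH2:8][C@@H:5]1C(N)=O`

One class holds both reactions shown: taken from left to right as drawn, either one is a 1,3-dipolar cycloaddition of a nitrone to an alkene.

Both the vinyl member and the methyl member take the same alkene on the left-hand side, with a carbamoyl group on C5 and C8 as its unsubstituted methylene end. Each also has a nitrone as the second molecule, with C2 double-bonded to N7, a methyl group on N7, and O9 on N7; O9 carries the negative charge and N7 the positive one. The right-hand side of each member is one neutral molecule, a ring of five atoms running C2, N7, O9, C8, C5 and back to C2. The new bonds are C2-C5 and O9-C8. C2-N7 and C5-C8, double bonds on the left, are gone as double bonds and stand as single bonds on the right. The formal charges on N7 and O9 are gone as well. C2 and C5 are drawn as stereocentres in the ring. The one group that is changed sits on C2: the vinyl member carries a vinyl group there, the methyl member a methyl group. On both sides of each reaction that group is bonded directly to C2, an atom whose bonds change, and in the ring it stands next to N7 and C5.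

What is compared throughout is the electronic reaction energy at B3LYP-D3(BJ)/def2-SVP; one definition serves both members: right-hand side less left-hand side, taken between the separate, relaxed molecules of the two sides; reaction energies are ranked with their signs, the more negative being the lower, and not ranked at 1.0 kcal/mol or less apart; the structures of reactants and products were optimised once, in the gas phase, and both media use them.

In the gas phase, -24.9 kcal/mol is computed as the reaction energy of the vinyl member, -29.7 kcal/mol as that of the methyl member: the methyl member is lower in reaction energy by 4.8 kcal/mol.

The reaction energies in a conductor-like polarizable continuum model of toluene are -21.5 kcal/mol (the vinyl member) and -26.4 kcal/mol (the methyl member), so that the methyl member lies 4.9 kcal/mol lower.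

The methyl member's reaction energy less the vinyl member's equals the energy of an exchange on paper, in which the methyl member's reaction runs forwards and the vinyl member's backwards.

The shifts from the gas phase to the conductor-like model of toluene are +3.4 kcal/mol (the vinyl member) and +3.3 kcal/mol (the methyl member): the difference goes from -4.8 kcal/mol to -4.9 kcal/mol, a change of 0.1 kcal/mol.

For 286 pairs from 353 reactions of the class, one reaction energy shifts by 2.1 kcal/mol and a pair's difference by 0.4 kcal/mol (median sizes); in eight pairs out of ten the difference changes by 0.7 kcal/mol at most; 195 pairs can be ranked in the gas phase, and in the conductor-like model of toluene the ranking is unchanged in 176, reversed in none and lost, as too close, in 19; this pair is part of that count.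

On a further pair from this class, estimate the difference in the conductor-like model of toluene by the one in the gas phase; eight times out of ten the two lie within 0.7 kcal/mol; of the 195 ranked pairs the ranking survives in 176; one reaction energy alone shifts by 2.1 kcal/mol in the median, at least double the 0.4 kcal/mol of a difference; the counts compare one setting with the other and give no verdict on the continuum model.

Carried over unchanged, this pair's difference would be off by 0.1 kcal/mol, within the 0.7 kcal/mol allowed; in the gas phase as in the conductor-like model of toluene, the lower reaction energy belongs to the methyl member.

How often such an estimate holds was counted on some computed cases of the class; for further cases it may hold less often.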